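Here is the reaction as drawn, and you start by reading the groups off it: `COC(=O)[C:6]#[N+:2][N-:8]C.[CH2:4]=[O:9]>>COC(=O)[C:6]1=[N:2][N:8](C)[CH2:4][O:9]1`. What sits on the reacting atoms of the left-hand molecule? Its chain runs C6, N2, N8. C6 carries the methyl ester group, attached through the ester's carbonyl carbon, and is joined to N2 by a triple bond. N2 bears a formal positive charge and carries no group of its own. N8 bears a formal negative charge and carries a methyl group. And the partner? That is formaldehyde: C4 carries two hydrogens and is joined to O9 by a double bond. As drawn, from left to right, this step is a 1,3-dipolar cycloaddition of a nitrile imine to a carbonyl group.

Now, which bonds change, and between which atoms? Two bonds form, and each joins one end of the chain to one end of formaldehyde. C6-O9 is a new bond, from the carbon that holds the ester group to the oxygen of formaldehyde. N8-C4 is the other new bond, from the nitrogen that holds the methyl group to the carbon of formaldehyde. What becomes of the bonds already there? C6-N2 drops to a double bond. O9-C4 drops to a single bond. N8-N2 is drawn single on both sides of the arrow. What is new in the product? You now have a five-membered ring of C6, N2, N8, C4 and O9, and both formal charges are gone. C6 bears the ester group, and C4 is a methylene between N8 and O9.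

In this class two molecules meet at the saddle point; level, geometries and harmonic frequencies: B3LYP-D3(BJ)/def2-SVP, gas phase; both barriers count from the separated molecules. Added here is the change in zero-point energy, the energy that a molecule's vibrations keep even at absolute zero. In electronic energy 2.1 kcal/mol, with zero-point energy 3.9 kcal/mol: this reaction's correction comes to +1.8 kcal/mol. Four in five of 39 counted reactions of the class show a correction from +0.8 kcal/mol to +1.9 kcal/mol, median +1.4 kcal/mol. For a further reaction of the class: its electronic barrier plus 1.4 kcal/mol, margin 0.6 kcal/mol: enough in at least four of five counted reactions. This reaction's own sum, 3.5 kcal/mol, misses the computed 3.9 kcal/mol by 0.4 kcal/mol: inside the margin.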